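In `COC(=O)C[N+:6](=[CH2:3])[O-:7]`, N6 carries a formal positive charge and O7 a formal negative one. N6 is doubly bonded to the methylene carbon C3 and singly bonded to O7, and its third substituent is a methylene group bearing the methyl ester. The reacting atoms C3 and O7 are thus both attached to N6, and neither carries the ester group itself. In `N#CC[C:2]#[CH:9]`, C2 and C9 are joined by a triple bond: C9 is the terminal carbon with its hydrogen, and C2 bears a methylene group that ends in the cyano group.

The reaction as drawn is `COC(=O)C[N+:6](=[CH2:3])[O-:7].N#CC[C:2]#[CH:9]>>COC(=O)C[N:6]1[CH2:3][C:2](CC#N)=[CH:9][O:7]1`. As drawn, from left to right, this step is a 1,3-dipolar cycloaddition of a nitrone to an alkyne.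

Two bonds form, C3-C2 and O7-C9, and they close a ring. C3-N6 drops to a single bond, and the triple bond C2-C9 is drawn as a double bond in the product. The product `COC(=O)C[N:6]1[CH2:3][C:2](CC#N)=[CH:9][O:7]1` holds a ring of five atoms. In it, C2 keeps the methylene group with the cyano group, C9 keeps its hydrogen, and N6 keeps the methylene group with the ester, now as a neutral nitrogen. The cyano and ester groups stand outside the ring.

What the structures leave open is the energy and the bond lengths along the path. Unless something else is named, an energy here is an electronic energy at B3LYP-D3(BJ)/def2-SVP in the gas phase and a barrier is counted from the complex of the two partners. Bond orders are Wiberg bond orders in the IAO basis.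

The pairs to watch are C3 with C2 and O7 with C9. At 4% of the stretch of the path in which the bonds change, the electronic energy at B3LYP-D3(BJ)/def2-SVP in the gas phase is 7.1 kcal/mol above the complex of the two partners, with C3-C2 at 2.70 Å (bond order 0.06), O7-C9 at 2.46 Å (0.07).

Where does the transition state lie? 40% of the stretch of the path in which the bonds change lies before the transition state. Judged by how far the bond changes have come at the transition state, 30% on average (under 40% early, over 60% late), the transition state is early; the per cent of the stretch says where it lies on the way, which is another measure.

Turning to C3-C2 and O7-C9 again, the calculation finds that at 40% of the stretch of the path in which the bonds change, the electronic energy at B3LYP-D3(BJ)/def2-SVP in the gas phase is 13.7 kcal/mol above the complex of the two partners, with C3-C2 at 2.24 Å (bond order 0.31), O7-C9 at 2.12 Å (0.31).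

In the calculation, the path goes on beyond the point at 40% of that stretch: the energy there is still 60.6 kcal/mol above the minimum at the product end of the path. The step comes out with a reaction energy that comes to -46.9 kcal/mol between the minima at the two ends of the path, in electronic energy at B3LYP-D3(BJ)/def2-SVP in the gas phase.

How high is the barrier of this step? The calculation gives a 13.7 kcal/mol barrier above the complex of the two partners, in electronic energy at B3LYP-D3(BJ)/def2-SVP in the gas phase. Beside it stands a 17.0 kcal/mol barrier above the complex of the two partners, in electronic energy at ωB97M-V/def2-TZVP//B3LYP-D3(BJ)/def2-SVP in the gas phase.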